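The forecaster's first thought was for the five-membered ring on the left of this step: `Cl[C:3]1=[C:8](c2ccccc2)[CH2:6][C:1](=[O:2])[CH2:4]1>>[O+:2]#[C-:1].Cl[C:3](=[CH2:4])[C:8](c1ccccc1)=[CH2:6]`.

The step drawn here, read from left to right, is a cheletropic loss of carbon monoxide from a cyclic ketone to a diene.

Which bonds have to change? In `[O:2]=[C:1]1[CH2:4][C:3](Cl)=[C:8](c2ccccc2)[CH2:6]1` the ring runs C1, C4, C3, C8, C6 and back to C1. C1 carries O2, C3 carries the chlorine, and C8 carries the phenyl group. Two bonds break, C4-C1 and C6-C1, and both are ring bonds to the carbonyl carbon. C4-C3 and C8-C6 rise to double bonds, C1-O2 rises to a triple bond, and C3-C8 drops to a single bond. The right side of the step holds carbon monoxide, `[C-]#[O+]`, and the diene `C=C(Cl)C(=C)c1ccccc1`.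

How high should the barrier be? The forecaster reasoned that C1 should leave with O2 in one motion. It argued that the cost should come from two carbon-carbon single bonds stretched in the same transition state. It expected a further cost from the carbonyl carbon turning toward a linear fragment. The forecaster assumed that cyclic orbital overlap and the growing conjugation of the diene should offset part of that cost. It argued that the phenyl group on C8 should lower the barrier somewhat by extending that conjugation. It expected the chlorine on C3 to help a little through its lone pairs.

How far would the two bonds stretch? The forecaster reasoned that the two ends of the ring should differ. It wrongly thought that the phenyl-bearing end could better carry electron deficiency or radical character at C8 and C6; breaking C6-C1 would put such character on C6 and C3, not on C8, the middle carbon of that allyl unit. On that mistaken premise it expected C6-C1 to be the longer of the two and C4-C1 to stretch somewhat less. It expected both to sit past a normal single bond yet short of separation.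

Where on the path should the transition state lie? The forecaster judged that the whole step would cost only a moderate amount of energy. It concluded that two bonds broken in part should put the transition state roughly midway.

Now to the energies. Unless something else is named, an energy here is an electronic energy at ωB97M-V/def2-TZVP on geometries from B3LYP-D3(BJ)/def2-SVP in the gas phase, and a barrier is counted from the reactant at its lowest located minimum.

For the step as a whole the calculation gives a reaction energy in electronic energy between the separate, relaxed molecules of the two sides at ωB97M-V/def2-TZVP//B3LYP-D3(BJ)/def2-SVP in the gas phase that comes to 25.8 kcal/mol. The climb itself comes out as a barrier in electronic energy above the reactant at its lowest located minimum at ωB97M-V/def2-TZVP//B3LYP-D3(BJ)/def2-SVP in the gas phase that comes to 57.5 kcal/mol. The blind forecast of 45.0 kcal/mol for the barrier in electronic energy above the reactant at its lowest located minimum at ωB97M-V/def2-TZVP//B3LYP-D3(BJ)/def2-SVP in the gas phase was 12.5 kcal/mol too low.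

What do the two breaking bonds look like? The path opens with C4-C1 at 1.53 Å at the reactant end of the path and C6-C1 at 1.53 Å. The optimised geometry then has C4-C1 at 2.16 Å at the transition state. The forecast of 2.10 Å for C4-C1 was 0.06 Å too short, which counts as a hit. The second bond stands at C6-C1 at 2.09 Å. The forecast of 2.25 Å for C6-C1 was 0.16 Å too long. Set beside each other, C6-C1 at the transition state, 2.09 Å, is shorter than C4-C1, 2.16 Å. The guess that C6-C1 would be the longer of the two does not hold.

By bond order is meant the Wiberg bond order in the IAO basis, by charge the IAO charge, at B3LYP-D3(BJ)/def2-SVP. How far have the bonds come in those terms? The calculation sets a bond order of 0.39 for C4-C1 at the transition state beside a bond order of 0.43 for C6-C1. C4-C1 has made 60% of its change in bond order, and C6-C1 has made 56% of its change in bond order. C4-C1 and C6-C1 are about equally far along at the transition state.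

What of the remaining atoms? Along the chain of C4, C3, C8 and C6 stand a bond order of 1.42 for C4-C3 at the transition state, a bond order of 1.38 for C8-C6 and a bond order of 1.34 for C3-C8. The departing fragment has a bond order of 2.26 for C1-O2. Its carbon carries 0.40 e on C1 at the reactant end of the path, and then 0.21 e on C1 at the transition state.

What is the shape of the path, and where on it does the transition state lie? The path has a single stage. On average the two breaking bonds stand at 58% of their change in bond order at the transition state. The blind forecast that the transition state would be central holds: the transition state is central.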